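Bromine and hydrogen sit on one end of each reacting molecule, and a doubly bound oxygen sits on the other end. Two molecules of bromoketene meet in this reaction: `O=[C:8]=[CH:9]Br.O=[C:6]=[CH:1]Br>>O=[C:8]1[C@@H:9](Br)[C:6](=O)[C@@H:1]1Br`. The step drawn here, read from left to right, is a [2+2] cycloaddition of two ketenes to a cyclobutane-1,3-dione.

The two starting molecules are the same compound, and the labels tell them apart. In `O=[C:8]=[CH:9]Br`, C8 is the central ketene carbon: it carries a doubly bound oxygen and a double bond to C9, and nothing else. C9 is the outer carbon, and it carries one bromine and one hydrogen. In `O=[C:6]=[CH:1]Br`, C6 and C1 hold the same places: C6 is the central carbon with its oxygen, and C1 is the outer carbon with its bromine and hydrogen. All four reacting atoms are carbons, two of them bearing oxygen and two bearing bromine.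

Two new bonds form between the molecules. C9-C6 forms, and it joins the bromine-bearing carbon of one molecule to the central carbon of the other. C8-C1 forms as well, and it joins the remaining pair in the same way, central carbon to bromine-bearing carbon. C9 and C1 stay unbonded to each other, as do C8 and C6. C9-C8 drops to a single bond, and C1-C6 drops to a single bond. No bond is drawn as breaking. New in `O=[C:6]1[C@H:9](Br)[C:8](=O)[C@H:1]1Br` is a four-membered ring of C8, C9, C6 and C1, with a ketone at C8 and at C6, and with a bromine and a hydrogen on each of C9 and C1.

The geometries come from B3LYP-D3(BJ)/def2-SVP; the barriers, electronic energies in the gas phase, count from the separated molecules. +5.0 kcal/mol: by so much this step's barrier moves from B3LYP-D3(BJ)/def2-SVP, 12.0 kcal/mol, to ωB97M-V/def2-TZVP, 17.0 kcal/mol. Its class, 99 steps computed alike, has a median of +4.6 kcal/mol for that change, with eight of ten from +3.6 kcal/mol to +5.9 kcal/mol: this step lies inside that span. For a next step of this class computed alike: add the class's median to the barrier at B3LYP-D3(BJ)/def2-SVP and allow for 1.3 kcal/mol: in eight of ten or more of these steps the sum lay that near the barrier at ωB97M-V/def2-TZVP. This step's own sum, 16.6 kcal/mol, misses its barrier at ωB97M-V/def2-TZVP by 0.4 kcal/mol: within the allowance; with nothing added the two barriers lie 5.0 kcal/mol apart; this step is one of the 99 steps counted.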